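`COC(=O)c1ccc([S@@:3](=O)[O:8][CH2:9][CH:5]=[CH2:1])cc1>>COC(=O)c1ccc([S@:3](=O)([CH2:1][CH:5]=[CH2:9])=[O:8])cc1`

`O=[S@@:3](c1ccc(F)cc1)[O:8][CH2:9][CH:5]=[CH2:1]>>O=[S@:3](c1ccc(F)cc1)([CH2:1][CH:5]=[CH2:9])=[O:8]`

The two reactions drawn here belong to one class: read from left to right, each is a [2,3] rearrangement of an allyl sulfinate to an allyl sulfone.

A single change separates the two structures: the group on S3 is 4-(methoxycarbonyl)phenyl in the 4-(methoxycarbonyl)phenyl member and 4-fluorophenyl in the 4-fluorophenyl member. The rest of each reactant is identical. Sulfur S3 carries a doubly bonded oxygen, the aromatic ring and the oxygen O8, and O8 carries an allyl chain: the methylene carbon C9 is bound to O8 and to C5, and C5 is joined by a double bond to the terminal methylene carbon C1. In both reactions the new bond C1-S3 forms and C9-O8 breaks. C1-C5 drops to a single bond, C5-C9 rises to a double bond, and O8-S3 rises to a double bond. At the transition state the reacting atoms S3, O8, C9, C5 and C1 form a ring of five atoms. The changed group sits directly on S3, an atom that gains a bond, and is attached through one ring carbon. The part that differs, an ester group in the 4-(methoxycarbonyl)phenyl member and a fluorine atom in the 4-fluorophenyl member, stands para to that ring carbon, outside the set of reacting atoms. Each product is an allyl sulfone, in which S3 bears two doubly bonded oxygens, the aromatic ring and C1 of the allyl chain.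

At 1.0 kcal/mol or less a gap counts as too close to call; every barrier below is computed at B3LYP-D3(BJ)/def2-SVP in the gas phase; both members' barriers are counted from the reactant at its lowest located minimum; one set of geometries, from B3LYP-D3(BJ)/def2-SVP, serves both kinds of energy, and the harmonic frequencies come from there too; the free energies are for 298.15 K, each molecule taken as an ideal gas at 1 atm.

In electronic energy the barrier is 35.0 kcal/mol for the 4-(methoxycarbonyl)phenyl member and 36.3 kcal/mol for the 4-fluorophenyl member; between the two lies a gap of 1.3 kcal/mol, the 4-(methoxycarbonyl)phenyl member being the lower.

The 4-(methoxycarbonyl)phenyl member's barrier stands at 35.1 kcal/mol and the 4-fluorophenyl member's at 35.7 kcal/mol in free energy: the two lie 0.6 kcal/mol apart, too close to call.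

With the change of the kind of energy the 4-(methoxycarbonyl)phenyl member's barrier moves by +0.1 kcal/mol and the 4-fluorophenyl member's by -0.6 kcal/mol; the 4-fluorophenyl member's barrier less the 4-(methoxycarbonyl)phenyl member's makes a gap of +1.3 kcal/mol before the change and of +0.6 kcal/mol after, a move of 0.7 kcal/mol.

Taking the counted pairs of the class together, 97 pairs of 65 reactions, 0.5 kcal/mol is the median size of a barrier's move and 0.7 kcal/mol that of a gap's; eight of ten gaps move by 1.4 kcal/mol or less; among the 66 pairs with a called gap in electronic energy the order is the same in free energy for 44, the other way round for none and too close to call for 22; this pair is among those counted.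

For a further pair of this class, the gap in electronic energy carries over to free energy as it is, within 1.4 kcal/mol in eight cases of ten; a barrier by itself moves by 0.5 kcal/mol in the median, no further than a gap (0.7 kcal/mol); these numbers are on the change of the kind of energy alone, not on how true the harmonic treatment is.

For this pair the gap's move is 0.7 kcal/mol: within the 1.4 kcal/mol of eight in ten; the pair's order, called in electronic energy, comes too close to call in free energy.

How often such an estimate holds was counted on some computed cases of the class; for further cases it may hold less often.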